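`c1ccc([C:1](=[O:2])/[CH:6]=[CH:5]\[O:8][SiH3:7])cc1`

Note to self on this silyl shift. Start with the reacting atoms as drawn. C1 carries the phenyl ring and a double bond to O2, so that end is an aryl ketone. C6 sits between C1 and C5, and C5 carries O8, which bears the silyl group, Si7 with its three hydrogens. The step as drawn: `c1ccc([C:1](=[O:2])/[CH:6]=[CH:5]\[O:8][SiH3:7])cc1>>c1ccc(/[C:1]([O:2][SiH3:7])=[CH:6]/[CH:5]=[O:8])cc1`. The step drawn here, read from left to right, is a 1,5-shift of a silyl group between the two oxygens of a silyl enol ether of a 1,3-dicarbonyl compound. In the drawing O2-Si7 forms and O8-Si7 breaks. C1-C6 rises to a double bond and C5-O8 rises to a double bond, while O2-C1 drops to a single bond and C6-C5 drops to a single bond. C5 ends up as an aldehyde carbon, and C1 as an enol ether carbon carrying the phenyl ring.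

Now what one would expect from these structures. The forecaster pictured one concerted cyclic motion with the silicon bound to both oxygens at the saddle point. The forecaster reasoned that silicon can expand its coordination, so the crossing should pass through a trigonal bipyramid at Si7. It reasoned that the bond made and the bond broken are of similar strength, so the crossing should be fairly symmetric. It argued that the cost should come mainly from partial loss of both oxygen-silicon bonds and from bending the chain into a ring. It assumed that the small silyl group would offer little resistance. The forecaster judged the height of the barrier from these costs. The forecaster reasoned that an aldehyde is inherently less stable than a ketone. It thought that the more substituted enol ether of the product would compensate in part. It concluded that the product would lie above the reactant.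

The setting, unless another is named: electronic energy, ωB97M-V/def2-TZVP//B3LYP-D3(BJ)/def2-SVP, the gas phase, with a barrier measured from the reactant at its lowest located minimum. The calculation finds a 5.6 kcal/mol barrier in electronic energy above the reactant at its lowest located minimum at ωB97M-V/def2-TZVP//B3LYP-D3(BJ)/def2-SVP in the gas phase. On the height of the saddle point, the blind forecast of 21.0 kcal/mol for the barrier in electronic energy above the reactant at its lowest located minimum at ωB97M-V/def2-TZVP//B3LYP-D3(BJ)/def2-SVP in the gas phase proved 15.4 kcal/mol too high.

Where else can the count start? The minimum at the reactant end of the path is a second starting point. From there the climb comes out as a 5.6 kcal/mol barrier in electronic energy above the minimum at the reactant end of the path at ωB97M-V/def2-TZVP//B3LYP-D3(BJ)/def2-SVP in the gas phase.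

Next question: how much does the height depend on the level? With the saddle point and the minima on both sides kept as optimised at B3LYP-D3(BJ)/def2-SVP, the barrier in electronic energy above the reactant at its lowest located minimum in the gas phase comes to 5.3 kcal/mol at B3LYP-D3(BJ)/def2-SVP, 4.5 kcal/mol at B3LYP-D3(BJ)/6-31G(d), 4.2 kcal/mol at PBE0-D3(BJ)/def2-TZVP, 6.2 kcal/mol at ωB97X-D/def2-TZVP and 5.6 kcal/mol at ωB97M-V/def2-TZVP. Now the shifts, one at a time. First, from B3LYP-D3(BJ)/def2-SVP to B3LYP-D3(BJ)/6-31G(d)//B3LYP-D3(BJ)/def2-SVP the barrier, counted from the reactant at its lowest located minimum, moves by 0.8 kcal/mol: the two values count as about the same; both barriers are in electronic energy in the gas phase. Next, from B3LYP-D3(BJ)/def2-SVP to PBE0-D3(BJ)/def2-TZVP//B3LYP-D3(BJ)/def2-SVP the barrier, counted from the reactant at its lowest located minimum, falls by 1.1 kcal/mol; both barriers are in electronic energy in the gas phase. Then, from B3LYP-D3(BJ)/def2-SVP to ωB97X-D/def2-TZVP//B3LYP-D3(BJ)/def2-SVP the barrier, counted from the reactant at its lowest located minimum, moves by 0.9 kcal/mol: the two values count as about the same; both barriers are in electronic energy in the gas phase.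

Last come the continuum media. The barrier, counted from the reactant at its lowest located minimum, falls by 1.3 kcal/mol on the way from the gas phase into a conductor-like polarizable continuum model of acetonitrile, at B3LYP-D3(BJ)/def2-SVP, in electronic energy. With the second model, the barrier, counted from the reactant at its lowest located minimum, falls by 1.5 kcal/mol on the way from the gas phase into the SMD (solvation model based on density) continuum model of acetonitrile, at B3LYP-D3(BJ)/def2-SVP, in electronic energy. Turning to the other solvent, the barrier, counted from the reactant at its lowest located minimum, moves by 0.7 kcal/mol on the way from the gas phase into a conductor-like polarizable continuum model of toluene, at B3LYP-D3(BJ)/def2-SVP, in electronic energy: the two values count as about the same. And again with the second model, the barrier, counted from the reactant at its lowest located minimum, moves by 0.6 kcal/mol on the way from the gas phase into the SMD (solvation model based on density) continuum model of toluene, at B3LYP-D3(BJ)/def2-SVP, in electronic energy: the two values count as about the same.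

Now where the step leads. The path closes on a reaction energy of 1.2 kcal/mol in electronic energy between the minima at the two ends of the path at ωB97M-V/def2-TZVP//B3LYP-D3(BJ)/def2-SVP in the gas phase. The calculation also has a reaction energy of 1.2 kcal/mol in electronic energy between the reactant and the product, each at its lowest located minimum at ωB97M-V/def2-TZVP//B3LYP-D3(BJ)/def2-SVP in the gas phase. Beside it stands a reaction energy of 0.8 kcal/mol in electronic energy between the minima at the two ends of the path at B3LYP-D3(BJ)/def2-SVP in the gas phase. The blind forecast of 1.5 kcal/mol for the reaction energy in electronic energy between the reactant and the product, each at its lowest located minimum at ωB97M-V/def2-TZVP//B3LYP-D3(BJ)/def2-SVP in the gas phase proved 0.3 kcal/mol too high, which counts as a hit.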